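All the forecaster could see were the structures and the bonds that change; it could see no number of the calculation. We put the same structures on the board: `C(=O)(O)c1cccc(-c2cc3c([c:5]([CH2:4])co3)cc2)c1.O=C([CH:2]=[CH2:7])OC>>[CH2:4]([CH2:7][CH:2]C(OC)=O)[c:5]1coc2c1ccc(c2)-c1cc(ccc1)C(O)=O`. In kind, the step is an addition of a carbon radical to an alkene that bears an acceptor group.

Let us read the drawing slowly. In the substrate, C4 is a methylene carbon with the unpaired electron, bonded to C5 of the benzofuran, and an aryl group bearing the carboxylic acid stands on the benzene ring. In the methyl acrylate, C7 is the terminal carbon and C2 carries the ester group. One bond forms, C4-C7, and C7-C2 falls to a single bond. The product as drawn has its unpaired electron on C2.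

Now we go through the forecaster's thinking. The forecaster reasoned that the radical at C4 would be strongly delocalized into the furan ring and the fused benzene ring, but was mistaken about the benzene ring, which is only cross-conjugated with the radical and takes little of the spin. It expected a sluggish and fairly mild attacker and only a moderately exothermic addition. The forecaster thought the benzofuran would lend the radical a slightly nucleophilic character and some polar help, though not much. The remote aryl group should have almost no influence on C4. A stabilized radical should give a transition state somewhat less early than a simple alkyl radical would, and one that should resemble the reactants. The forecaster expected a forming C4-C7 bond slightly shorter than for reactive alkyl radicals. For the barrier, the forecaster pictured the large flat ring system stacking on the acrylate and binding it in the gas phase. The forecaster reasoned that part of that attraction would be lost at the saddle point, so the barrier should be higher than the addition alone would cost.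

We turn to the calculation. A neural network potential named OrbMol v2 gave the energies and geometries. Energies are gas-phase electronic energy, counted from the partners' complex.

We take the forming bond next, and the optimised structure shows a C4-C7 distance of 2.18 Å in the transition structure. The guess of 2.28 Å for C4-C7 is 0.10 Å longer than the calculated value. The product shows a C4-C7 separation of 1.55 Å at the end of the path.

On the acrylate side we read C7-C2 measuring 1.32 Å at the start of the path, C7-C2 measuring 1.36 Å in the transition state and C7-C2 measuring 1.48 Å at the end of the path. The methylene side of the substrate has C5-C4 measuring 1.39 Å in the path's first minimum, C5-C4 measuring 1.42 Å in the transition state and C5-C4 measuring 1.49 Å at the product end.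

Now the energies. For the step as a whole the computation returns a reaction energy of -14.4 kcal/mol, between the path's two minima. That leaves the height of the climb, and here the step faces a 10.8 kcal/mol barrier. The blind guess of 11.5 kcal/mol for the barrier lies 0.7 kcal/mol over the calculated value. The barrier is counted from a single conformer and arrangement of the partners, and a lower one is not ruled out. The potential was fitted to ωB97M-V with def2-TZVPD.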